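Start with the drawing: `C/[N:6]=[CH:2]/[CH:4]=[CH:7]\[O:3][C:5](=O)c1ccc(C(F)(F)F)cc1>>C[N:6](/[CH:2]=[CH:4]\[CH:7]=[O:3])[C:5](=O)c1ccc(C(F)(F)F)cc1`. N6 carries a methyl group and a double bond to C2. C5 is the carbonyl carbon of an ester group, and it also bears a benzene ring with a trifluoromethyl group. O3 links C5 to C7, and the chain C2, C4, C7 joins O3 back to N6. Which bonds must change? N6-C5 forms and O3-C5 breaks. In the drawn structures, C2-C4 and C7-O3 each rise to a double bond, while N6-C2 and C4-C7 each drop to a single bond. As drawn, from left to right, this step is a 1,5-shift of an acyl group from oxygen to nitrogen.

What would you expect from the structures alone? The forecaster pictured a single transition state with the new bond forming as the old one loosened. It reasoned that the trifluoromethyl group would make C5 more electrophilic and ease the attack. It expected the departing oxygen to be stabilised by conjugation. It also expected substantial charge separation at the saddle point.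

So how high is the barrier? Fix the convention first: unless something else is named, an energy here is an electronic energy at ωB97M-V/def2-TZVP on geometries from B3LYP-D3(BJ)/def2-SVP in the gas phase, and a barrier is counted from the reactant at its lowest located minimum. The calculation finds a barrier of 13.4 kcal/mol in electronic energy above the reactant at its lowest located minimum at ωB97M-V/def2-TZVP//B3LYP-D3(BJ)/def2-SVP in the gas phase. The blind forecast of 24.0 kcal/mol for the barrier in electronic energy above the reactant at its lowest located minimum at ωB97M-V/def2-TZVP//B3LYP-D3(BJ)/def2-SVP in the gas phase was 10.6 kcal/mol too high.

Now take the kinds of energy in turn. Zero-point energy is the vibrational energy that a molecule keeps even in its lowest state. With that term included, you reach a barrier of 13.2 kcal/mol in electronic energy with zero-point energy above the reactant at its lowest located minimum at ωB97M-V/def2-TZVP//B3LYP-D3(BJ)/def2-SVP in the gas phase. Enthalpy gives a barrier of 12.4 kcal/mol in enthalpy above the reactant at its lowest located minimum at ωB97M-V/def2-TZVP//B3LYP-D3(BJ)/def2-SVP in the gas phase. Next comes a barrier of 15.4 kcal/mol in free energy (harmonic, 1 atm) above the reactant at its lowest located minimum at ωB97M-V/def2-TZVP//B3LYP-D3(BJ)/def2-SVP in the gas phase. Going from electronic energy to free energy (harmonic, 1 atm) at B3LYP-D3(BJ)/def2-SVP in the gas phase raises the barrier, counted from the reactant at its lowest located minimum, by 2.0 kcal/mol. What about the low modes? Their treatment yields a barrier of 14.6 kcal/mol in free energy (low modes after Grimme, 1 atm) above the reactant at its lowest located minimum at ωB97M-V/def2-TZVP//B3LYP-D3(BJ)/def2-SVP in the gas phase. And the standard state? The harmonic route arrives at a barrier of 15.4 kcal/mol in free energy (harmonic, 1 M) above the reactant at its lowest located minimum at ωB97M-V/def2-TZVP//B3LYP-D3(BJ)/def2-SVP in the gas phase. The other route arrives at a barrier of 14.6 kcal/mol in free energy (low modes after Grimme, 1 M) above the reactant at its lowest located minimum at ωB97M-V/def2-TZVP//B3LYP-D3(BJ)/def2-SVP in the gas phase.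

Where does the count begin? The minimum at the reactant end of the path is a starting point of its own, and from there you have a barrier of 9.3 kcal/mol in electronic energy above the minimum at the reactant end of the path at ωB97M-V/def2-TZVP//B3LYP-D3(BJ)/def2-SVP in the gas phase.

Where does the step lead? The forecaster reasoned that the product would be favoured since an ester would become an amide and an enol ester would become an aldehyde. It thought that lost imine conjugation and amide twisting would take back a part of that.

The path ends with a reaction energy of -4.1 kcal/mol in electronic energy between the minima at the two ends of the path at ωB97M-V/def2-TZVP//B3LYP-D3(BJ)/def2-SVP in the gas phase. The geometry level has a reaction energy of -5.5 kcal/mol in electronic energy between the minima at the two ends of the path at B3LYP-D3(BJ)/def2-SVP in the gas phase. The two sides show a reaction energy of -3.5 kcal/mol in electronic energy between the separate, relaxed molecules of the two sides at ωB97M-V/def2-TZVP//B3LYP-D3(BJ)/def2-SVP in the gas phase. The blind forecast of -18.0 kcal/mol for the reaction energy in electronic energy between the separate, relaxed molecules of the two sides at ωB97M-V/def2-TZVP//B3LYP-D3(BJ)/def2-SVP in the gas phase was 14.5 kcal/mol too low.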